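I read the two molecules as drawn. `COC(=O)C[C:2]#[N+:5][S-:3]` is a short chain of reacting atoms: C2, N5, S3. C2 is triply bonded to N5. N5 carries a formal positive charge and S3 a formal negative one. C2 also bears a methylene group, and that methylene leads on to a methyl ester. The partner is the alkyne `C[C:1]#[C:8]C(F)(F)F`. C1 and C8 are joined by its triple bond. C1 carries a methyl group. C8 carries a trifluoromethyl group.

Now the fork. C2 and S3 must each bond to the alkyne, and there are two ways to pair them. I call them path 1 and path 2. In path 1, C2-C1 forms and S3-C8 forms: `COC(=O)C[C:2]#[N+:5][S-:3].C[C:1]#[C:8]C(F)(F)F>>COC(=O)C[c:2]1[n:5][s:3][c:8](C(F)(F)F)[c:1]1C`. That puts the trifluoromethyl group next to sulfur in `COC(=O)C[c:2]1[n:5][s:3][c:8](C(F)(F)F)[c:1]1C`. In path 2, C2-C8 forms and S3-C1 forms: `COC(=O)C[C:2]#[N+:5][S-:3].C[C:1]#[C:8]C(F)(F)F>>COC(=O)C[c:2]1[n:5][s:3][c:1](C)[c:8]1C(F)(F)F`. That puts the methyl group next to sulfur in `COC(=O)C[c:2]1[n:5][s:3][c:1](C)[c:8]1C(F)(F)F`. The ester-bearing methylene stays on C2 in each product.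

What would one expect from the structures alone? The forecaster reasoned that the trifluoromethyl group would pull electron density from C8. It reasoned that C1 would then be the more electrophilic carbon toward C2. The forecaster argued that the chain on C2 would meet the trifluoromethyl group head-on in path 2. It argued that the trifluoromethyl group would be tolerated better across from sulfur in path 1. The forecaster thought that sulfur should prefer C8, which it took, probably wrongly, for the electron-poor carbon; in a trifluoromethyl alkyne that is usually the far carbon, here C1. The forecaster expected that path 1 would have the lower barrier. It also guessed how wide the gap between the two barriers would be.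

Unless something else is named, an energy here is an electronic energy at ωB97M-V/def2-TZVP on geometries from B3LYP-D3(BJ)/def2-SVP in the gas phase, and a barrier is counted from the separated molecules. The blind forecast that path 1 would have the lower barrier does not hold: the barrier in electronic energy above the separated molecules at ωB97M-V/def2-TZVP//B3LYP-D3(BJ)/def2-SVP in the gas phase on path 2, 7.7 kcal/mol, is lower than that on path 1, 10.6 kcal/mol. As for the width of the gap, the blind forecast of 1.5 kcal/mol for the gap by which path 1 would lie below the other, both barriers taken in electronic energy above the separated molecules at ωB97M-V/def2-TZVP//B3LYP-D3(BJ)/def2-SVP in the gas phase, came out 4.4 kcal/mol too large.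

I go back to the bonds and take each path up to its saddle point. The charges are IAO charges and the bond orders are of Wiberg's kind, in the IAO basis, at B3LYP-D3(BJ)/def2-SVP. I begin with path 1. C2-C1 stands at 16% of its change in bond order at the transition state of path 1, and S3-C8 stands at 18% of its change in bond order. At the transition state of path 1, S3-C8 and C2-C1 are about equally far along. I turn to path 2. C2-C8 stands at 17% of its change in bond order at the transition state of path 2, and S3-C1 stands at 19% of its change in bond order. S3-C1 and C2-C8 are about equally far along at the transition state of path 2. The transition state is early in both paths.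

Now I set the two barriers side by side. In the calculation, the barrier in electronic energy above the separated molecules at ωB97M-V/def2-TZVP//B3LYP-D3(BJ)/def2-SVP in the gas phase of path 1 lies 2.9 kcal/mol above that of path 2. Path 2 is favoured over path 1, of the paths computed. I check the pair once more on the method of the geometries: the barrier in electronic energy above the separated molecules at B3LYP-D3(BJ)/def2-SVP in the gas phase on path 2, 3.2 kcal/mol, is lower than that on path 1, 6.0 kcal/mol. Then I look at the products. For the two sides of each reaction, the reaction energy in electronic energy between the separate, relaxed molecules of the two sides at ωB97M-V/def2-TZVP//B3LYP-D3(BJ)/def2-SVP in the gas phase on path 2, -91.7 kcal/mol, is lower than that on path 1, -89.8 kcal/mol.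

The charges come next. I take C2 and commit to it: the charge on C2 at the transition state of path 2, 0.13 e, is more positive than that at the transition state of path 1, 0.10 e. Then I take the sulfur end of the chain: the charge on S3 at the transition state of path 2, 0.02 e, is more negative than that at the transition state of path 1, 0.07 e. Does the charge on S3 go along with the barrier?

In this pair the lower barrier in electronic energy above the separated molecules at ωB97M-V/def2-TZVP//B3LYP-D3(BJ)/def2-SVP in the gas phase goes with the less positive charge on S3 at the transition state.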